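Which bonds have to be made, and which have to go, when `O=[C:9]=[CH:2]Br.COC(=O)[CH:5]=[O:7]>>COC(=O)[C@@H:5]1[C@@H:2](Br)[C:9](=O)[O:7]1` is read from left to right?

Two bonds have to be made: C2-C5 and C9-O7. The step drawn here, read from left to right, is a [2+2] cycloaddition of a ketene with a carbonyl compound to a beta-lactone. Start with the two molecules on the left. The ketene `O=[C:9]=[CH:2]Br` has C9 at its centre, double-bonded on one side to its oxygen and on the other to C2, and C2 carries one bromine and one hydrogen. Its partner `COC(=O)[CH:5]=[O:7]` is an aldehyde: C5 carries one hydrogen, is double-bonded to O7, and is attached to the carbonyl carbon of a methyl ester group. On the right stands a single molecule, `COC(=O)[C@@H:5]1[C@@H:2](Br)[C:9](=O)[O:7]1`, a beta-lactone. Its ring has four atoms. In that ring, C5 is bonded to C2, C2 to C9, C9 to O7, and O7 back to C5. No atom leaves either molecule, and what goes is double-bond character: C2-C9 drops to a single bond, and C5-O7 drops to a single bond. The oxygen on C9 stands outside the ring as a carbonyl oxygen. C2 and C5 are both drawn as stereocentres, each with a defined configuration, and they are neighbours in the ring.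

Reaction energies are differences between the separate, relaxed molecules of the two sides; the energies are electronic, in the gas phase; the geometries come from B3LYP-D3(BJ)/def2-SVP and stay the same at both levels. From M06-2X/def2-TZVP to ωB97M-V/def2-TZVP this step's reaction energy goes from -37.4 kcal/mol to -39.0 kcal/mol; the shift is -1.6 kcal/mol. In this class, with 383 steps counted, the shift has a median of -1.7 kcal/mol, eight of ten from -2.2 kcal/mol to -1.2 kcal/mol; among those counted, this step lies inside that span. On a further step of the class, the reaction energy at ωB97M-V/def2-TZVP is estimated as the one at M06-2X/def2-TZVP less 1.7 kcal/mol, usually to within 0.5 kcal/mol, as far as that span reaches from the median; it is the shift's spread that the margin measures: how near either level comes to the true value is another matter. On this step: -37.4 kcal/mol less 1.7 kcal/mol gives -39.1 kcal/mol; the calculation at ωB97M-V/def2-TZVP has -39.0 kcal/mol, a gap of 0.1 kcal/mol, inside the margin.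

How often such an estimate holds was counted on some computed cases of the class; for further cases it may hold less often.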